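Student: Which number is the barrier of this step, when one saddle point can be quoted in several ways?

Tutor: Two bonds define `Clc1ccc([C:5](=[O:3])[CH2:4][SiH3:1])cc1>>Clc1ccc([C:5]([O:3][SiH3:1])=[CH2:4])cc1`: Si1-O3 forms and Si1-C4 breaks. C4-C5 rises to a double bond and C5-O3 drops to a single bond, and the chlorophenyl ring stays attached to C5 as drawn. The step drawn here, read from left to right, is a 1,3-shift of a silyl group from carbon to oxygen. The open questions are plain. How high does the saddle point stand above the reactant? How far does the number move from one kind of energy to the next? And what happens to it when the energies are taken at other levels on the same geometries?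

We need a footing for every value: the level is ωB97M-V/def2-TZVP//B3LYP-D3(BJ)/def2-SVP in the gas phase, the energies are given in electronic energy and a barrier is counted from the reactant at its lowest located minimum, unless something else is named. On that footing the step has a barrier that comes to 26.4 kcal/mol above the reactant at its lowest located minimum, in electronic energy at ωB97M-V/def2-TZVP//B3LYP-D3(BJ)/def2-SVP in the gas phase.

Now go through the kinds of energy, one at a time. The ladder of corrections starts with a barrier that comes to 25.9 kcal/mol above the reactant at its lowest located minimum, in electronic energy with zero-point energy at ωB97M-V/def2-TZVP//B3LYP-D3(BJ)/def2-SVP in the gas phase. Its next rung is a barrier that comes to 25.4 kcal/mol above the reactant at its lowest located minimum, in enthalpy at ωB97M-V/def2-TZVP//B3LYP-D3(BJ)/def2-SVP in the gas phase. Then comes a barrier that comes to 26.8 kcal/mol above the reactant at its lowest located minimum, in free energy (harmonic, 1 atm) at ωB97M-V/def2-TZVP//B3LYP-D3(BJ)/def2-SVP in the gas phase.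

The treatment of low modes after Grimme places the entropy of each vibration between that of a harmonic oscillator and that of a free rotor, the softer the vibration the closer to the rotor, while zero-point energy and enthalpy stay harmonic. That treatment gives a barrier that comes to 26.5 kcal/mol above the reactant at its lowest located minimum, in free energy (low modes after Grimme, 1 atm) at ωB97M-V/def2-TZVP//B3LYP-D3(BJ)/def2-SVP in the gas phase. The standard state is the remaining choice, and the two treatments give a barrier that comes to 26.8 kcal/mol above the reactant at its lowest located minimum, in free energy (harmonic, 1 M) at ωB97M-V/def2-TZVP//B3LYP-D3(BJ)/def2-SVP in the gas phase and a barrier that comes to 26.5 kcal/mol above the reactant at its lowest located minimum, in free energy (low modes after Grimme, 1 M) at ωB97M-V/def2-TZVP//B3LYP-D3(BJ)/def2-SVP in the gas phase.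

Now keep the geometries and vary the level. The barrier in electronic energy above the reactant at its lowest located minimum in the gas phase, always with the saddle point and the minima on both sides as optimised at B3LYP-D3(BJ)/def2-SVP, comes to 30.4 kcal/mol at B3LYP-D3(BJ)/def2-SVP, 29.2 kcal/mol at PBE0-D3(BJ)/def2-SVP, 25.6 kcal/mol at PBE0-D3(BJ)/def2-TZVP, 32.2 kcal/mol at ωB97X-D/def2-SVP and 26.4 kcal/mol at ωB97M-V/def2-TZVP. Against the level that produced the geometries, from B3LYP-D3(BJ)/def2-SVP to PBE0-D3(BJ)/def2-SVP//B3LYP-D3(BJ)/def2-SVP the barrier, counted from the reactant at its lowest located minimum, falls by 1.2 kcal/mol; both barriers are in electronic energy in the gas phase. Likewise, from B3LYP-D3(BJ)/def2-SVP to PBE0-D3(BJ)/def2-TZVP//B3LYP-D3(BJ)/def2-SVP the barrier, counted from the reactant at its lowest located minimum, falls by 4.8 kcal/mol; both barriers are in electronic energy in the gas phase. Finally, from B3LYP-D3(BJ)/def2-SVP to ωB97X-D/def2-SVP//B3LYP-D3(BJ)/def2-SVP the barrier, counted from the reactant at its lowest located minimum, rises by 1.8 kcal/mol; both barriers are in electronic energy in the gas phase.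

Where does the step lead? Silicon sits on O3, and C4-C5 is a double bond. The step has a reaction energy of -4.4 kcal/mol between the minima at the two ends of the path, in electronic energy at B3LYP-D3(BJ)/def2-SVP in the gas phase. It also has a reaction energy of -7.1 kcal/mol between the minima at the two ends of the path, in electronic energy at ωB97M-V/def2-TZVP//B3LYP-D3(BJ)/def2-SVP in the gas phase.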